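`Fc1cccc([C:5](c2cccc(F)c2)=[O+:3][O-:6])c1.[OH2:1]>>Fc1cccc([C:5](c2cccc(F)c2)([O:3][OH:6])[OH:1])c1`

`c1cc([C:5](c2ccncc2)=[O+:3][O-:6])ccn1.[OH2:1]>>c1cc([C:5](c2ccncc2)([O:3][OH:6])[OH:1])ccn1`

The pair shown is made of two reactions of a single class: from left to right as drawn, an addition of the O-H bond of a single water or alcohol molecule across a carbonyl oxide, computed in the gas phase each time.

The single change between the two reactions is the aryl group, present twice on the central carbon, C5. The reaction drawn first is the 3-fluorophenyl member, with two 3-fluorophenyl groups on C5; the second is the 4-pyridyl member, with two 4-pyridyl groups there. In both members the left-hand side holds two separate molecules. One is the carbonyl oxide, in which C5 is doubly bonded to O3, O3 bears a positive formal charge, and the terminal oxygen O6, bonded to O3, bears a negative one. The other is a water molecule, with O1 bonded to H1. The right-hand side is one neutral molecule. Two bonds form: C5-O1, which makes O1 a hydroxyl group on C5, and O6-H1, which completes a hydroperoxy group attached to C5 through O3. One bond breaks, O1-H1. C5-O3 drops to a single bond, and both formal charges are gone. On both sides of each reaction, every ring is joined to C5 through a ring carbon, so the changed group stands directly on an atom whose bonds change. The atoms that distinguish the two groups lie on or within the rings, away from C5: the fluorine stands meta to that ring carbon, and the pyridine nitrogen stands para to it.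

Both reaction energies are defined alike: the difference between the separate, relaxed molecules of the two sides, with the left-hand side subtracted; lower means more negative or less positive, and a lower member is named only where the two differ by more than 1.0 kcal/mol; only the level changes; the reaction energies stay electronic and in the gas phase; structures are not part of the comparison: reactants and products are those optimised at B3LYP-D3(BJ)/def2-SVP for both levels.

The 3-fluorophenyl member has a reaction energy of -38.0 kcal/mol at B3LYP/def2-SVP, the 4-pyridyl member one of -40.0 kcal/mol, so that the 4-pyridyl member lies 2.0 kcal/mol lower.

At B3LYP-D3(BJ)/def2-SVP the reaction energy of the 3-fluorophenyl member is -41.6 kcal/mol and that of the 4-pyridyl member -43.4 kcal/mol; the 4-pyridyl member's reaction energy is the lower of the two, by 1.8 kcal/mol.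

The 4-pyridyl member's reaction energy less the 3-fluorophenyl member's equals the energy of an exchange on paper, in which the 4-pyridyl member's reaction runs forwards and the 3-fluorophenyl member's backwards.

The step from B3LYP/def2-SVP to B3LYP-D3(BJ)/def2-SVP changes the reaction energy of the 3-fluorophenyl member by -3.6 kcal/mol and that of the 4-pyridyl member by -3.4 kcal/mol; that takes the difference from -2.0 kcal/mol to -1.8 kcal/mol: a change of 0.2 kcal/mol.

For 132 pairs from 95 reactions of the class, the median sizes are 4.5 kcal/mol for the shift of a reaction energy and 0.8 kcal/mol for the change of a difference; in eight pairs out of ten the change stays at 2.0 kcal/mol or less; a lower member is named at B3LYP/def2-SVP in 95 pairs; at B3LYP-D3(BJ)/def2-SVP that member stays lower in 77, gives way in 1, and the call is too close in 17; that count includes this pair.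

Looking ahead to the next pair of this class, no correction is applied: the difference at B3LYP/def2-SVP is taken over at B3LYP-D3(BJ)/def2-SVP, and eight times out of ten that misses by 2.0 kcal/mol or less; of the 95 ranked pairs the ranking survives in 77; the 0.8 kcal/mol of a difference compares with 4.5 kcal/mol for a reaction energy on its own: at least double; agreement between the two settings is counted; the accuracy of either level is a separate matter.

The rule, applied to this pair, misses by 0.2 kcal/mol, within the 2.0 kcal/mol allowed; at B3LYP/def2-SVP as at B3LYP-D3(BJ)/def2-SVP, the lower reaction energy belongs to the 4-pyridyl member.

How often such an estimate holds was counted on some computed cases of the class; for further cases it may hold less often.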